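We start from what the forecaster could see, which is the structures, the bonds that change, the level and the medium; the numbers of the calculation stay hidden from it. Let us put the reaction on the board: `[CH2:5]=[O+:1][O-:4].C[C:7](c1ccc(F)cc1)=[CH2:3]>>C[C@:7]1(c2ccc(F)cc2)[CH2:5][O:1][O:4][CH2:3]1`.

The step drawn here, read from left to right, is a 1,3-dipolar cycloaddition of a carbonyl oxide to an alkene.

Partner A is `[CH2:5]=[O+:1][O-:4]`, which bears O1, O4 and C5, and partner B is `[CH2:3]=[C:7](C)c1ccc(F)cc1`, which bears C3 and C7.

Reading the drawing, we see that two bonds form, C5-C7 and O4-C3. C5 and O4 are the two ends of partner A, with O1 between them. O1 carries the formal positive charge and O4 the formal negative one. C7 bears the methyl group and the fluorophenyl ring, and C3 is the methylene end of the alkene. The drawn product is a five-membered ring with two oxygens bonded to each other.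

Now the forecast. The forecaster reasoned that O4 would be a nucleophilic end and would bond to the unsubstituted carbon C3. It expected positive charge to build on C7, stabilized by the methyl group and the fluorinated ring. The forecaster judged that C7 was a tertiary centre and that the C5-C7 contact would lag. So O4-C3 should be the shorter forming bond at the transition state, and C5-C7 should stay long. The forecaster reasoned that partner A was a very reactive, high-energy species and that partner B was electron rich and conjugated. The barrier should therefore be small, with the saddle point a little above the separated molecules. A low barrier and weakly formed bonds would mean a transition state that lies early on the path, close to a loose encounter of the two molecules.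

Now we go to the calculation, and we take the height of the saddle point to begin with. One convention goes on the board: unless something else is named, an energy here is an electronic energy at ωB97M-V/def2-TZVP on geometries from B3LYP-D3(BJ)/def2-SVP in the gas phase, and a barrier is counted from the separated molecules. The calculation gives a 4.2 kcal/mol barrier in electronic energy above the complex of the two partners at ωB97M-V/def2-TZVP//B3LYP-D3(BJ)/def2-SVP in the gas phase. The second figure to write down is a -2.6 kcal/mol barrier in electronic energy above the separated molecules at ωB97M-V/def2-TZVP//B3LYP-D3(BJ)/def2-SVP in the gas phase. The blind forecast of 2.5 kcal/mol for the barrier in electronic energy above the separated molecules at ωB97M-V/def2-TZVP//B3LYP-D3(BJ)/def2-SVP in the gas phase lies 5.1 kcal/mol over the calculated value.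

Counted from the separated molecules this barrier is negative: the two first bind to a complex 6.8 kcal/mol below them, and the saddle point still lies below where they started.

Next we look at the geometry of that saddle point, which has the exo shape. Endo and exo go by the alkene's methyl group here, and not by its aryl group. The optimised structure has a single imaginary frequency of 236i cm-1. C5-C7 makes up 57% of the stretching of the two forming bonds in the imaginary mode, and O4-C3 makes up 43% of the stretching of the two forming bonds in the imaginary mode. Let us take the two contacts one at a time. The structure shows a C5-C7 distance of 2.42 Å at the transition state. The forecast of 2.50 Å for C5-C7 is 0.08 Å longer than the calculated value and counts as a hit. The other contact comes in as an O4-C3 distance of 2.34 Å. The forecast of 2.05 Å for O4-C3 is 0.29 Å shorter than the calculated value. For scale, we write beside these a C5-C7 distance of 1.55 Å at the product end of the path and an O4-C3 distance of 1.42 Å.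

What remains is how far the electrons have moved. By bond order is meant the Wiberg bond order in the IAO basis, by charge the IAO charge, at B3LYP-D3(BJ)/def2-SVP. Across the frontier orbitals of the two molecules, the gap from the HOMO of partner A to the LUMO of partner B at B3LYP-D3(BJ)/def2-SVP, 5.7 eV, is larger than the gap from the HOMO of partner B to the LUMO of partner A at B3LYP-D3(BJ)/def2-SVP, 3.7 eV. How much charge has crossed between the partners? Partner B has given up 0.06 e of charge at the transition state, and partner A has taken up 0.06 e of charge at the transition state. Then the bonds themselves. The two forming contacts stand at C5-C7 with a bond order of 0.21 at the transition state and O4-C3 with a bond order of 0.22. Inside the partners we read C5-O1 with a bond order of 1.42 and C7-C3 with a bond order of 1.61. C5-C7 has made 21% of its change in bond order, and O4-C3 has made 22% of its change in bond order. On average the two forming bonds stand at 21% of their change in bond order. The blind forecast that the transition state would be early holds: the transition state is early.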